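`CCOC(=O)/[CH:4]=[S+:9]/[O-:2].CS[CH:5]=[CH2:6]`

What is the barrier of this step, and which choices of energy and of zero stand behind the number quoted for it?

The ring in which the bonds change holds five atoms, C4, S9, O2, C5 and C6, as the reaction shows: `CCOC(=O)/[CH:4]=[S+:9]/[O-:2].CS[CH:5]=[CH2:6]>>CCOC(=O)[C@H:4]1[S:9][O:2][C@@H:5](SC)[CH2:6]1`. The new bonds are C4-C6 and O2-C5. C4-S9 drops to a single bond. C6-C5 drops to a single bond. The ester group stands on C4 and the methylthio group on C5. The product is a five-membered ring with sulfur bonded to oxygen. The transition state is endo, with the ester carbonyl group s-trans to the reacting C4-S9 double bond.

The step drawn here, read from left to right, is a 1,3-dipolar cycloaddition of a sulfine (a thiocarbonyl oxide) to an alkene. This sulfine has two forms, and this step starts from the one with the larger group on carbon across from the oxygen; its barrier and reaction energy count from that form alone.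

How high does the saddle point stand over the starting materials? How far does that number move from one kind of energy to the next? And what happens to it when the count starts from the complex of the two partners?

Here the level is ωB97M-V/def2-TZVP//B3LYP-D3(BJ)/def2-SVP in the gas phase, energies are told in electronic energy and a barrier is measured from the separated molecules, save where something else is named. The step has a barrier that comes to 9.3 kcal/mol in electronic energy above the separated molecules at ωB97M-V/def2-TZVP//B3LYP-D3(BJ)/def2-SVP in the gas phase.

The first correction to the bare electronic energy is the zero-point energy. At B3LYP-D3(BJ)/def2-SVP in the gas phase, electronic energy with zero-point energy in place of electronic energy raises the barrier, counted from the separated molecules, by 1.8 kcal/mol. With that correction the step has a barrier that comes to 11.1 kcal/mol in electronic energy with zero-point energy above the separated molecules at ωB97M-V/def2-TZVP//B3LYP-D3(BJ)/def2-SVP in the gas phase. Enthalpy is the next kind of energy, and the step has a barrier that comes to 10.3 kcal/mol in enthalpy above the separated molecules at ωB97M-V/def2-TZVP//B3LYP-D3(BJ)/def2-SVP in the gas phase. With free energy the step has a barrier that comes to 24.6 kcal/mol in free energy (harmonic, 1 atm) above the separated molecules at ωB97M-V/def2-TZVP//B3LYP-D3(BJ)/def2-SVP in the gas phase. At B3LYP-D3(BJ)/def2-SVP in the gas phase, free energy (harmonic, 1 atm) in place of electronic energy raises the barrier, counted from the separated molecules, by 15.3 kcal/mol. The treatment of the low modes is the next choice, and the step has a barrier that comes to 25.3 kcal/mol in free energy (low modes after Grimme, 1 atm) above the separated molecules at ωB97M-V/def2-TZVP//B3LYP-D3(BJ)/def2-SVP in the gas phase. The standard state of a free energy for dissolved molecules fixes a concentration for every species in place of a fixed gas pressure. On that footing the step has a barrier that comes to 22.7 kcal/mol in free energy (harmonic, 1 M) above the separated molecules at ωB97M-V/def2-TZVP//B3LYP-D3(BJ)/def2-SVP in the gas phase. The other treatment of the low modes gives a barrier that comes to 23.4 kcal/mol in free energy (low modes after Grimme, 1 M) above the separated molecules at ωB97M-V/def2-TZVP//B3LYP-D3(BJ)/def2-SVP in the gas phase.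

So far every count has started from the separated molecules. The two partners also form a complex, and that complex is a zero of its own. From it the step has a barrier that comes to 16.3 kcal/mol in electronic energy above the complex of the two partners at ωB97M-V/def2-TZVP//B3LYP-D3(BJ)/def2-SVP in the gas phase. In enthalpy the step has a barrier that comes to 16.0 kcal/mol in enthalpy above the complex of the two partners at ωB97M-V/def2-TZVP//B3LYP-D3(BJ)/def2-SVP in the gas phase. With free energy the step has a barrier that comes to 18.8 kcal/mol in free energy (harmonic, 1 atm) above the complex of the two partners at ωB97M-V/def2-TZVP//B3LYP-D3(BJ)/def2-SVP in the gas phase. Under the concentration standard state the step has a barrier that comes to 18.8 kcal/mol in free energy (harmonic, 1 M) above the complex of the two partners at ωB97M-V/def2-TZVP//B3LYP-D3(BJ)/def2-SVP in the gas phase.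

How far apart do the two zeros lie? Counted from the complex of the two partners the barrier in electronic energy at B3LYP-D3(BJ)/def2-SVP in the gas phase is 12.8 kcal/mol higher than counted from the separated molecules. The depth of the complex is no sharp number here: in a double-zeta basis close partners borrow each other's basis functions, and that lowers both the complex and the transition state by a few kcal/mol against the separated molecules.

Now the end of the path. The step shows a reaction energy that comes to -30.7 kcal/mol in electronic energy between the minima at the two ends of the path at B3LYP-D3(BJ)/def2-SVP in the gas phase. The step has a reaction energy that comes to -29.4 kcal/mol in electronic energy between the minima at the two ends of the path at ωB97M-V/def2-TZVP//B3LYP-D3(BJ)/def2-SVP in the gas phase.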